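`O=[N+]([O-])c1ccc(C[CH2:2][C:4](=O)[CH:1]=[N+:6]=[N-:8])cc1`

C1 carries a diazo group and is bonded to the carbonyl carbon C4, and C2 is the methylene group on the other side of C4: `O=[N+]([O-])c1ccc(C[CH2:2][C:4](=O)[CH:1]=[N+:6]=[N-:8])cc1>>[N:8]#[N:6].O=[N+]([O-])c1ccc(C[CH2:2][CH:1]=[C:4]=O)cc1`.

As drawn, from left to right, this step is a Wolff rearrangement.

Which molecules stand on each side? The reactant is a diazoketone. Its C1 bears one hydrogen and the nitrogen pair N6 and N8, with a formal positive charge on N6 and a formal negative charge on N8. Beyond C2, a second methylene group leads to a benzene ring with a nitro group in the para position. The product side holds two separate molecules: dinitrogen, made of N6 and N8, and a ketene that carries the nitro-substituted ring at the end of its two-carbon chain.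

Which bonds are new, and which are gone? C2-C1 forms, a new carbon-carbon bond. C2-C4 breaks, and C2 passes from C4 to C1. C1-N6 breaks as well, and this releases the nitrogen pair. C4-C1 rises to a double bond, and N6-N8 becomes the triple bond of dinitrogen.

What sits at the reacting atoms on the product side? C4 has two partners, the oxygen and C1, with a double bond to each. C1 bears its hydrogen, C2 and C4. C2 is bonded to C1 and to the second methylene group, and it keeps its two hydrogens.

All energies are electronic energies in the gas phase; a reaction energy is the difference between the separate, relaxed molecules of the two sides; the geometries come from B3LYP-D3(BJ)/def2-SVP and stay the same at both levels.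

From B3LYP-D3(BJ)/def2-SVP to ωB97M-V/def2-TZVP this step's reaction energy goes from -20.5 kcal/mol to -31.7 kcal/mol; the shift is -11.2 kcal/mol.

For this class (110 counted steps), the shift has a median of -11.2 kcal/mol, eight of ten from -12.1 kcal/mol to -10.9 kcal/mol; among those counted, this step lies inside that span.

Given a further step of the class, take 11.2 kcal/mol off its reaction energy at B3LYP-D3(BJ)/def2-SVP to estimate the one at ωB97M-V/def2-TZVP, allowing 0.9 kcal/mol, as far as that span reaches from the median; such a margin covers the move from one level to the other and says nothing of the error left at the second.

On this step -20.5 kcal/mol less 11.2 kcal/mol gives -31.7 kcal/mol, which is the value computed at ωB97M-V/def2-TZVP to the tenth.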